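What the forecaster could see was the drawn reaction; what it could not see was any number from the calculation. It also had the list of changing bonds, the level and the medium. The drawing is this one: `CC(=O)c1c[n:7][c:1]([N:8]=[N+:9]=[N-:6])s1>>CC(=O)c1c[n:7]2[c:1](s1)[n:8][n:9][n:6]2`.

On the left stands a thiazole ring, a five-membered ring that holds sulfur, N7 and C1. The acetyl group sits on the ring carbon bonded to sulfur. C1 lies between sulfur and N7 and carries the azide chain N8, N9 and N6. The new bond is N7-N6, and it closes a second five-membered ring made of N7, C1, N8, N9 and N6. No bond is drawn as breaking.

As drawn, from left to right, this step is an azide-tetrazole ring closure.

What would a reader of the structures make of this? The forecaster pictured the lone pair on N7 attacking N6 while the azide bent toward the ring. It reasoned that the acetyl group would drain electron density from N7 and slow the attack. The forecaster also reasoned that the azide had to bend and rearrange its bonds before the new ring offered any gain. It judged that these two costs would fix the height of the barrier. The forecaster expected the new contact to be still long at the saddle point. It reasoned that the azide bonds would be partly rearranged by then. It concluded that the transition state would be central.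

How high is the climb from the open azide? The level is ωB97M-V/def2-TZVP//B3LYP-D3(BJ)/def2-SVP in the gas phase and the energies are given in free energy (harmonic, 1 atm), unless something else is named; a barrier is counted from the reactant at its lowest located minimum. The climb comes out as a barrier of 24.2 kcal/mol in free energy (harmonic, 1 atm) above the reactant at its lowest located minimum at ωB97M-V/def2-TZVP//B3LYP-D3(BJ)/def2-SVP in the gas phase. The blind forecast of 24.0 kcal/mol for the barrier in free energy (harmonic, 1 atm) above the reactant at its lowest located minimum at ωB97M-V/def2-TZVP//B3LYP-D3(BJ)/def2-SVP in the gas phase was 0.2 kcal/mol too low, which counts as a hit.

How do the two ends of the step compare? The calculation has a reaction energy of 3.1 kcal/mol in free energy (harmonic, 1 atm) between the separate, relaxed molecules of the two sides at ωB97M-V/def2-TZVP//B3LYP-D3(BJ)/def2-SVP in the gas phase. Between those ends, the path has a single stage.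

How long is the new contact at the top of the climb? The optimised structure has an N7-N6 distance of 1.93 Å at the transition state. The forecast of 2.00 Å for N7-N6 was 0.07 Å too long, which counts as a hit. The ring closure arrives at an N7-N6 distance of 1.35 Å at the product end of the path.

Where does the charge sit on the two atoms that meet? Charges are IAO charges and bond orders are Wiberg bond orders in the IAO basis, at B3LYP-D3(BJ)/def2-SVP. The calculation sets a charge of -0.32 e on N7 at the reactant end of the path beside a charge of -0.20 e on N7 at the transition state. For the azide terminus it sets a charge of -0.10 e on N6 at the reactant end of the path beside a charge of -0.03 e on N6 at the transition state.

How far have the bonds come at the top? The bonds around the closing ring show N7-N6 with a bond order of 0.49, C1-N8 with a bond order of 1.27 and N7-C1 with a bond order of 1.41. Within the azide chain stands N9-N6 with a bond order of 2.09. N7-N6 stands at 40% of its change in bond order. The blind forecast that the transition state would be central holds: this is a central transition state.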